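How high is the barrier of this step, and what does its transition state look like?

Let us begin with what the forecaster could see and what it could not. It could see the structures and the bonds that change; it could see no number from the calculation. Nothing in a drawing tells you an energy or a length, and those are what had to be estimated. So we stand where it stood, and we look at the drawing first.

The step is `COC(OC)/[CH:9]=[S+:2]/[O-:7].FC(F)(F)[C:3]#[C:8]C(F)(F)F>>COC(OC)[C@@H:9]1[S:2][O:7][C:8](C(F)(F)F)=[C:3]1C(F)(F)F`. The step drawn here, read from left to right, is a 1,3-dipolar cycloaddition of a sulfine (a thiocarbonyl oxide) to an alkyne. Partner A is `COC(/[CH:9]=[S+:2]/[O-:7])OC`, which bears S2, O7 and C9, and partner B is `FC(F)(F)[C:3]#[C:8]C(F)(F)F`, which bears C3 and C8.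

Now read the drawing atom by atom. In partner A, S2 is bonded to C9 and to O7. S2 carries the formal positive charge and O7 the formal negative one. C9 bears a hydrogen and the dimethoxymethyl group. In partner B, C3 and C8 are joined by a triple bond, and each bears a trifluoromethyl group. Two bonds form: C9-C3 and O7-C8. They close a five-membered ring of C9, S2, O7, C8 and C3. In the product, C9-S2 is drawn as a single bond and C3-C8 as a double bond. The dimethoxymethyl group stays on C9, and the trifluoromethyl groups stay on C3 and C8.

Take the forecast in its own order. The forecaster reasoned that the two trifluoromethyl groups would pull electron density strongly from the triple bond. It reasoned that the alkyne would be an excellent acceptor and the sulfine the donor partner. The forecaster thought, probably mistakenly, that C9 would be the more nucleophilic end of partner A; in a sulfine that end is usually taken to be the oxygen. It expected C9-C3 to be noticeably shorter than O7-C8 at the transition state. The forecaster judged that this strong activation would have to be balanced against a lukewarm dipole and the cost of distorting the alkyne. That balance should fix its estimate of the barrier. It expected the transition state to lie in the central region.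

Now we turn to the calculation, and each estimate meets its number one at a time. On the conventions, the level is ωB97M-V/def2-TZVP//B3LYP-D3(BJ)/def2-SVP in the gas phase and the energies are given in electronic energy, unless something else is named; a barrier is counted from the separated molecules. The climb comes out as a barrier of 2.6 kcal/mol in electronic energy above the separated molecules at B3LYP-D3(BJ)/def2-SVP in the gas phase. The second value for the climb is a barrier of 14.2 kcal/mol in electronic energy above the separated molecules at ωB97M-V/def2-TZVP//B3LYP-D3(BJ)/def2-SVP in the gas phase. The blind forecast of 17.0 kcal/mol for the barrier in electronic energy above the separated molecules at ωB97M-V/def2-TZVP//B3LYP-D3(BJ)/def2-SVP in the gas phase was 2.8 kcal/mol too high. Over the whole step the calculation has a -62.2 kcal/mol reaction energy in electronic energy between the separate, relaxed molecules of the two sides at ωB97M-V/def2-TZVP//B3LYP-D3(BJ)/def2-SVP in the gas phase.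

Next comes the geometry of the saddle point, and we take the new bonds one at a time. The optimised structure has C9-C3 at 2.38 Å at the transition state. The forecast of 2.15 Å for C9-C3 was 0.23 Å too short. The carbon-oxygen contact comes in with O7-C8 at 2.06 Å. The forecast of 2.45 Å for O7-C8 was 0.39 Å too long. The path then runs on to C9-C3 at 1.52 Å at the product end of the path and O7-C8 at 1.34 Å.

What does reaching the saddle point cost the two molecules? The electronic distortion energy of partner B at B3LYP-D3(BJ)/def2-SVP in the gas phase, 11.9 kcal/mol, is larger than that of partner A, 9.6 kcal/mol. Against that cost stands an electronic interaction energy of -19.0 kcal/mol between the two distorted partners at the transition state at B3LYP-D3(BJ)/def2-SVP in the gas phase.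

That leaves the question of how far the bonds have come. Charges are IAO charges and bond orders are Wiberg bond orders in the IAO basis, at B3LYP-D3(BJ)/def2-SVP. The two new bonds show a bond order of 0.26 for C9-C3 at the transition state and a bond order of 0.31 for O7-C8. The other three bonds of the forming ring stand at a bond order of 1.43 for C9-S2, a bond order of 2.44 for C3-C8 and a bond order of 1.17 for S2-O7. Expressed as progress, C9-C3 stands at 26% of its change in bond order, and O7-C8 stands at 28% of its change in bond order. At the transition state, O7-C8 and C9-C3 are about equally far along, with a synchronicity of 0.98 at the transition state. The path runs in one stage. The two forming bonds have made 27% of their change in bond order on average at the transition state. The blind forecast that the transition state would be central does not hold: the transition state is early.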